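Start with what is drawn. The reactant `C=[C:5]([CH:8]=O)[C:7](=O)[O:4]N` has a central carbon, C5, that carries three things: a terminal methylene group by a double bond, a formyl group through C8, and an ester-type carbonyl through C7. The single-bonded oxygen on C7 is O4, and O4 bears an amino group. The products are `C=[C:5]=[C:7]=O` and `N[O:4][CH:8]=O`. To get there, C8-O4 forms, C5-C8 breaks and C7-O4 breaks. In the drawn structures C7-C5 rises to a double bond, so the fragment left over is a chain of cumulated double bonds ending in oxygen. The reacting atoms C5, C7, O4 and C8 make up a ring of four atoms at the transition state.

What would one expect from that drawing alone? The forecaster reasoned that a four-centre shift leading to a cumulene should be costly, and it thought that neither the amino group on O4 nor the alkene on C5 would offer real help. The forecaster pictured the lone pair on O4 attacking the aldehyde carbon C8 as the driving motion, so that C8-O4 should change before C7-O4. The cleavage of C5-C8 was expected to trail and to finish beyond the saddle point. On this reasoning the forecaster expected a path in two stages over one saddle, oxygen transfer and then carbon-carbon scission. The forecaster judged that the transition state should be central, since the carbon-carbon bond would be only partly stretched there.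

Now to the computed path, walked from the reactant end. Two conventions apply throughout: barriers are counted from the minimum at the reactant end of the path; unless something else is named they are given in electronic energy, in the gas phase, at B3LYP-D3(BJ)/def2-SVP. Also, charges are IAO charges and bond orders are Wiberg bond orders in the IAO basis.

The thing to look at near the start of the stretch is how close O4 stands to C8 and what the two old bonds are like. 24% into the stretch of the path in which the bonds change, the electronic energy at B3LYP-D3(BJ)/def2-SVP in the gas phase stands at 32.1 kcal/mol above the minimum at the reactant end of the path; C8-O4 is 2.20 Å long (bond order 0.08), C5-C8 is 1.51 Å long (0.95), C7-O4 is 1.40 Å long (0.96).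

The next question is how high the top is. The calculation gives a 71.1 kcal/mol barrier in electronic energy above the minimum at the reactant end of the path at B3LYP-D3(BJ)/def2-SVP in the gas phase. A single-point energy on the same geometry yields a 72.2 kcal/mol barrier in electronic energy above the minimum at the reactant end of the path at ωB97M-V/def2-TZVP//B3LYP-D3(BJ)/def2-SVP in the gas phase. On the height, the blind forecast of 52.0 kcal/mol for the barrier in electronic energy above the minimum at the reactant end of the path at B3LYP-D3(BJ)/def2-SVP in the gas phase came out 19.1 kcal/mol too low.

Where on the way does that top sit? The transition state lies at 63% of the stretch of the path in which the bonds change. The blind forecast that the transition state would be central holds: judged by how far the bond changes have come, the transition state is central.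

Beyond the saddle point, the bond to watch is the one holding the formyl carbon to C5, alongside what remains between C7 and O4. 75% into the stretch of the path in which the bonds change, the electronic energy at B3LYP-D3(BJ)/def2-SVP in the gas phase stands at 67.3 kcal/mol above the minimum at the reactant end of the path; C8-O4 is 1.47 Å long (bond order 0.81), C5-C8 is 1.83 Å long (0.48), C7-O4 is 2.43 Å long (0.04).

That leaves the sequence of events. For the two bonds that break, along the path C7-O4 changes before C5-C8. Regarding the two bonds at O4, the blind forecast that C8-O4 would change before C7-O4 along the path stays open: the calculation does not settle it. As for the number of stages, the forecast that the path would run in two stages does not hold: the path has a single stage.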